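`CC(=O)OC[C:1](COC(C)=O)=[CH:5][CH2:2][N:7]=[N+:3]=[N-:6]`

Which bonds have to be made and broken here? You find them at N6-C1 and N7-C2 in this reaction: `CC(=O)OC[C:1](COC(C)=O)=[CH:5][CH2:2][N:7]=[N+:3]=[N-:6]>>CC(=O)OC[C:1](COC(C)=O)([CH:5]=[CH2:2])[N:6]=[N+:3]=[N-:7]`. As drawn, from left to right, this step is a [3,3]-sigmatropic shift of an allylic azide (Winstein rearrangement).

Start on the left. What is this molecule? It is an azide on a chain of three carbons, C1, C5 and C2. C2 is a methylene carbon that carries the azide through N7. N7 is joined to N3, which bears a formal positive charge, and N3 is joined to N6, which bears a formal negative charge. C5 carries one hydrogen and is double-bonded to C1. C1 has no hydrogen; it carries two identical arms, each a methylene group joined through oxygen to an acetyl group.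

Now the right-hand side. N7-C2 breaks, and N6-C1 forms. What happens in the carbon chain? C5-C1 drops to a single bond, and C2-C5 rises to a double bond. C2 is now the methylene end of a vinyl group, with C5 as its inner carbon. C1 now has four neighbours: N6, C5 and the two arms. Which nitrogen is the terminal one on this side? It is N7, and it bears the formal negative charge. The azide is attached through the nitrogen that stood at its other end in the reactant.

Every barrier here is an electronic energy at B3LYP-D3(BJ)/def2-SVP; as its zero a barrier has the reactant at its lowest located minimum; the geometries are those optimised in the gas phase, and a solvent model enters by single-point energies on them. For this step a barrier of 24.0 kcal/mol in the gas phase stands beside one of 23.9 kcal/mol in a conductor-like polarizable continuum model of toluene, and the shift is -0.1 kcal/mol. Taking the 140 counted steps of the class together, the barrier shifts by a median of -0.9 kcal/mol, in eight of ten steps by -1.4 kcal/mol to -0.4 kcal/mol; this step belongs to those counted and lies above that span. As for a further step of this class, to get the barrier in the conductor-like model of toluene, take 0.9 kcal/mol off the one in the gas phase, the margin being 0.5 kcal/mol, the span's greatest distance from the median; the margin is on the shift alone, not on how true the continuum model is; the margin of this class is larger than half of its median shift (0.5 kcal/mol against 0.9 kcal/mol): in eight of ten counted steps the barrier shifts the same way, by -1.4 kcal/mol at one end and -0.4 kcal/mol at the other. Carried out on this step, the rule gives 24.0 kcal/mol less 0.9 kcal/mol, that is 23.1 kcal/mol, and the calculation in the conductor-like model of toluene has 23.9 kcal/mol, a distance of 0.8 kcal/mol, outside the margin; without the 0.9 kcal/mol of the rule the gap is 0.1 kcal/mol, the smaller of the two: here the 0.9 kcal/mol takes the estimate further off.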